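Look at `C/[N:6]=[N:2]/C[C:4](N)=[O:9]` with me and start with what sits around the reacting atoms. N6 carries a methyl group and is double-bonded to N2. N2 is joined to a methylene group, and that methylene leads on to C4. C4 is the carbon of a primary amide: it bears an amino group and the double bond to O9.

Now look at the product, `C[N:6]1[O:9][C:4]2(N)C[N:2]12`. What has to happen? Two bonds form: C4-N2 closes, and N6-O9 closes. C4-O9 drops to a single bond, and N2-N6 drops to a single bond as well. What rings does the product have as drawn? One of three atoms, made of C4, the methylene carbon and N2, and one of four atoms, made of N6, O9, C4 and N2; they share the C4-N2 edge.

And at the saddle point? There the reacting atoms N6, N2, C4 and O9 form a ring of four atoms.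

The saddle point and the minima on both sides were optimised at B3LYP-D3(BJ)/def2-SVP; each further level is a single point on those structures. So here are your questions. How high is the barrier at the geometry's own level? How much does the number move when the level changes? Where does the product end of the path lie?

A word on conventions: what follows is electronic energy at B3LYP-D3(BJ)/def2-SVP in the gas phase wherever nothing else is named, with each barrier counted from the minimum at the reactant end of the path.

For the climb to the saddle point the calculation gives a barrier of 81.7 kcal/mol in electronic energy above the minimum at the reactant end of the path at B3LYP-D3(BJ)/def2-SVP in the gas phase. The product end comes with a reaction energy of 77.9 kcal/mol in electronic energy between the minima at the two ends of the path at B3LYP-D3(BJ)/def2-SVP in the gas phase.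

Take the next level. You now find a barrier of 80.5 kcal/mol in electronic energy above the minimum at the reactant end of the path at M06-2X/def2-TZVP//B3LYP-D3(BJ)/def2-SVP in the gas phase. As for the shift, in electronic energy in the gas phase, the change from B3LYP-D3(BJ)/def2-SVP to M06-2X/def2-TZVP//B3LYP-D3(BJ)/def2-SVP lowers the barrier, counted from the minimum at the reactant end of the path, by 1.2 kcal/mol. Beside it stands a reaction energy of 72.7 kcal/mol in electronic energy between the minima at the two ends of the path at M06-2X/def2-TZVP//B3LYP-D3(BJ)/def2-SVP in the gas phase.

And the third level? Here the same structures yield a barrier of 79.7 kcal/mol in electronic energy above the minimum at the reactant end of the path at ωB97M-V/def2-TZVP//B3LYP-D3(BJ)/def2-SVP in the gas phase. The two ends of the path are separated by a reaction energy of 73.2 kcal/mol in electronic energy between the minima at the two ends of the path at ωB97M-V/def2-TZVP//B3LYP-D3(BJ)/def2-SVP in the gas phase. Against the geometry's own level, in electronic energy in the gas phase, the change from B3LYP-D3(BJ)/def2-SVP to ωB97M-V/def2-TZVP//B3LYP-D3(BJ)/def2-SVP lowers the barrier, counted from the minimum at the reactant end of the path, by 1.9 kcal/mol.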